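Student: How do I follow this reaction from the structures through to its barrier?

Tutor: Begin with the ring of five reacting atoms, which you can trace in the drawing: `C[Si](C)(C)[N:6]=[N+:7]=[N-:3].Fc1c(F)c(F)c([C:2]#[CH:9])c(F)c1F>>C[Si](C)(C)[n:6]1[n:7][n:3][c:2](-c2c(F)c(F)c(F)c(F)c2F)[cH:9]1`. Take the labels slowly, because everything that comes next uses them. The azide brings three nitrogens in a chain. N6 carries the trimethylsilyl group, N7 stands in the middle with a formal positive charge, and N3 is the terminal atom with a formal negative charge. The alkyne brings two carbons. C2 carries the pentafluorophenyl ring, and C9 carries a hydrogen. The step drawn here, read from left to right, is a 1,3-dipolar cycloaddition of an azide to an alkyne.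

Now compare the two sides of the drawing. Two bonds form: N6-C9 links the silicon-bearing nitrogen to the carbon with the hydrogen, and N3-C2 links the terminal nitrogen to the carbon with the fluorinated ring. On the left, N6-N7 and N7-N3 are drawn as double bonds, and C9-C2 is drawn as a triple bond. On the right, each of these stands inside the new ring. The silyl group stays on N6, the fluorinated ring stays on C2, and the hydrogen stays on C9.

Two conventions come next, and they hold for the rest of our walk. Charges are IAO charges and bond orders are Wiberg bond orders in the IAO basis. The setting, unless another is named: electronic energy, B3LYP-D3(BJ)/def2-SVP, the gas phase, with a barrier measured from the complex of the two partners. The path has a single stage.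

Now put your eye on N6 and C9, and on N3 and C2, the atoms that the new bonds link. 24% of the way along the stretch of the path in which the bonds change, the electronic energy at B3LYP-D3(BJ)/def2-SVP in the gas phase lies 24.6 kcal/mol above the complex of the two partners; N6-C9 measures 2.14 Å (bond order 0.25), N3-C2 measures 2.36 Å (0.18).

Where along that stretch does the transition state lie? The transition state lies at 32% of the stretch of the path in which the bonds change.

How far have the two forming bonds come there? At the transition state the two forming bonds stand, on average, at 24% of their change in bond order; under 40% counts as early and over 60% as late, so it is early; the per cent of the stretch measures something else, the place on the way.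

How high does the transition state stand? The calculation gives a barrier that comes to 25.6 kcal/mol above the complex of the two partners, in electronic energy at B3LYP-D3(BJ)/def2-SVP in the gas phase. Alongside it stands a barrier that comes to 26.7 kcal/mol above the complex of the two partners, in electronic energy at ωB97M-V/def2-TZVP//B3LYP-D3(BJ)/def2-SVP in the gas phase.

On the far side of the transition state, look again at the same pairs, N6 with C9 and N3 with C2. 51% of the way along the stretch of the path in which the bonds change, the electronic energy at B3LYP-D3(BJ)/def2-SVP in the gas phase lies 19.0 kcal/mol above the complex of the two partners; N6-C9 measures 1.85 Å (bond order 0.65), N3-C2 measures 2.07 Å (0.52). The path goes on beyond the point at 51% of that stretch: the energy there is still 77.3 kcal/mol above the minimum at the product end of the path. The step has a -58.3 kcal/mol reaction energy between the minima at the two ends of the path, in electronic energy at B3LYP-D3(BJ)/def2-SVP in the gas phase.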